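Which bonds have to be made and broken in `C[CH2:1][OH:5].C/[N:4]=[CH:6]/c1ccc(Cl)cc1>>C[CH:1]=[O:5].C[NH:4][CH2:6]c1ccc(Cl)cc1`? H1-C6 and H5-N4 form; H1-C1 and O5-H5 break. C1-O5 rises to a double bond, and C6-N4 drops to a single bond. H1 starts on the carbon that carries the oxygen and ends on the carbon that carries the chlorophenyl ring; H5 starts on that oxygen and ends on the nitrogen. The step drawn here, read from left to right, is an uncatalysed transfer of two hydrogens from an alcohol to an imine.

Where do the structures of the path come from? The saddle point and the minima on both sides were optimised at B3LYP-D3(BJ)/def2-SVP in the gas phase, and each other level is a single point on those geometries. Two questions stay open: how high is the barrier at each level, and how far does each number lie from the one at the geometry's own level?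

How high is the barrier where the geometry was found? Unless something else is named, an energy here is an electronic energy at B3LYP-D3(BJ)/def2-SVP in the gas phase and a barrier is counted from the separated molecules. For the saddle point of this step, the calculation finds a barrier of 20.3 kcal/mol above the separated molecules, in electronic energy at B3LYP-D3(BJ)/def2-SVP in the gas phase.

What do the single points give? The first carries a barrier of 27.3 kcal/mol above the separated molecules, in electronic energy at B3LYP/def2-SVP//B3LYP-D3(BJ)/def2-SVP in the gas phase. A second basis set comes with a barrier of 22.3 kcal/mol above the separated molecules, in electronic energy at B3LYP-D3(BJ)/6-31G(d)//B3LYP-D3(BJ)/def2-SVP in the gas phase. The third single point has a barrier of 29.3 kcal/mol above the separated molecules, in electronic energy at B3LYP/6-31G(d)//B3LYP-D3(BJ)/def2-SVP in the gas phase. Two other levels close the series, the first with a barrier of 28.6 kcal/mol above the separated molecules, in electronic energy at M06-2X/6-31G(d)//B3LYP-D3(BJ)/def2-SVP in the gas phase. The second stands at a barrier of 27.9 kcal/mol above the separated molecules, in electronic energy at ωB97X-D/6-311+G(d,p)//B3LYP-D3(BJ)/def2-SVP in the gas phase.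

And the two sides of the reaction, how do they stand to each other in energy? The step as drawn comes with a -2.5 kcal/mol reaction energy between the separate, relaxed molecules of the two sides, in electronic energy at B3LYP-D3(BJ)/def2-SVP in the gas phase. The single points, in the same order, begin with a -1.3 kcal/mol reaction energy between the separate, relaxed molecules of the two sides, in electronic energy at B3LYP/def2-SVP//B3LYP-D3(BJ)/def2-SVP in the gas phase and a -2.8 kcal/mol reaction energy between the separate, relaxed molecules of the two sides, in electronic energy at B3LYP-D3(BJ)/6-31G(d)//B3LYP-D3(BJ)/def2-SVP in the gas phase. Then comes a -1.6 kcal/mol reaction energy between the separate, relaxed molecules of the two sides, in electronic energy at B3LYP/6-31G(d)//B3LYP-D3(BJ)/def2-SVP in the gas phase. The series goes on with a -2.9 kcal/mol reaction energy between the separate, relaxed molecules of the two sides, in electronic energy at M06-2X/6-31G(d)//B3LYP-D3(BJ)/def2-SVP in the gas phase and ends with a -3.4 kcal/mol reaction energy between the separate, relaxed molecules of the two sides, in electronic energy at ωB97X-D/6-311+G(d,p)//B3LYP-D3(BJ)/def2-SVP in the gas phase.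

How far does each barrier lie from the one at the geometry's own level? Starting with the second basis set, going from B3LYP-D3(BJ)/def2-SVP to B3LYP-D3(BJ)/6-31G(d)//B3LYP-D3(BJ)/def2-SVP, in electronic energy in the gas phase, raises the barrier, counted from the separated molecules, by 2.0 kcal/mol. Next, going from B3LYP-D3(BJ)/def2-SVP to B3LYP/6-31G(d)//B3LYP-D3(BJ)/def2-SVP, in electronic energy in the gas phase, raises the barrier, counted from the separated molecules, by 9.0 kcal/mol. Then, going from B3LYP-D3(BJ)/def2-SVP to M06-2X/6-31G(d)//B3LYP-D3(BJ)/def2-SVP, in electronic energy in the gas phase, raises the barrier, counted from the separated molecules, by 8.3 kcal/mol. For the final level of the series, going from B3LYP-D3(BJ)/def2-SVP to ωB97X-D/6-311+G(d,p)//B3LYP-D3(BJ)/def2-SVP, in electronic energy in the gas phase, raises the barrier, counted from the separated molecules, by 7.6 kcal/mol.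

What does the dispersion term do to this saddle point? At B3LYP-D3(BJ)/def2-SVP, in electronic energy, the D3(BJ) dispersion term lowers the barrier, counted from the separated molecules, by 7.0 kcal/mol.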